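`CCC[C:2]1([S@@:4](C)=[O:7])CC[CH2:9]1`

Take only what is drawn: `CC[CH2:3][C:2]1([S@@:4](C)=[O:7])CCC1`. The molecule holds a four-membered ring. One ring carbon, C2, bears a propyl chain and a sulfinyl group, whose sulfur S4 carries a methyl group and the oxygen O7. Which hydrogen can O7 take? The drawing offers two kinds of carbon next to C2: C3 of the propyl chain and the ring carbon C9. The two paths start from one molecule, and `CCC[C:2]1([S@@:4](C)=[O:7])CC[CH2:9]1` is that structure with the labels of path 2.

Path 1 is drawn as `CC[CH2:3][C:2]1([S@@:4](C)=[O:7])CCC1>>CC[CH:3]=[C:2]1CCC1.C[S:4][OH:7]`. H3 moves from C3 to O7: H3-O7 forms, H3-C3 breaks and C2-S4 breaks. S4-O7 drops from a double to a single bond, C3-C2 gains double-bond character, and the alkene `CCC=C1CCC1` has its double bond outside the ring. Path 2 is drawn as `CCC[C:2]1([S@@:4](C)=[O:7])CC[CH2:9]1>>CCC[C:2]1=[CH:9]CC1.C[S:4][OH:7]`. H9 moves from C9 to O7: H9-O7 forms, H9-C9 breaks and C2-S4 breaks. S4-O7 drops from a double to a single bond, C9-C2 gains double-bond character, and the alkene `CCCC1=CCC1` has its double bond inside the ring. Each path also gives `CSO`. The fork lies solely in which hydrogen goes and where the double bond ends up.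

What has to be known, then, is how the two barriers compare, and by how much. The forecaster reasoned that a double bond inside the four-membered ring would flatten two ring carbons, and that one outside it would flatten only one. It expected that the transition state of path 2 would already carry a good part of that extra distortion. The forecaster pictured the propyl chain of path 1 rotating freely into place. The forecaster expected that path 1 would have the lower barrier, by a gap that would reflect this difference.

The level is ωB97M-V/def2-TZVP//B3LYP-D3(BJ)/def2-SVP in the gas phase, the energies are given in electronic energy and a barrier is counted from the reactant at its lowest located minimum, unless something else is named. The blind forecast that path 1 would have the lower barrier holds: the barrier in electronic energy above the reactant at its lowest located minimum at ωB97M-V/def2-TZVP//B3LYP-D3(BJ)/def2-SVP in the gas phase on path 1, 38.6 kcal/mol, is lower than that on path 2, 39.7 kcal/mol. On the size of the margin, the blind forecast of 4.0 kcal/mol for the gap by which path 1 would lie below the other, both barriers taken in electronic energy above the reactant at its lowest located minimum at ωB97M-V/def2-TZVP//B3LYP-D3(BJ)/def2-SVP in the gas phase, came out 2.9 kcal/mol too large.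

What separates the two barriers, stated plainly? The barrier in electronic energy above the reactant at its lowest located minimum at ωB97M-V/def2-TZVP//B3LYP-D3(BJ)/def2-SVP in the gas phase of path 1 lies 1.1 kcal/mol below that of path 2. The verdict for this pair: path 1 is favoured over path 2, of the paths computed.

What of the two product sides? The reaction energy in electronic energy between the separate, relaxed molecules of the two sides at ωB97M-V/def2-TZVP//B3LYP-D3(BJ)/def2-SVP in the gas phase on path 2, 23.0 kcal/mol, is higher than that on path 1, 21.3 kcal/mol.

Next, what do the saddle points look like? Any answer needs its terms defined: by bond order is meant the Wiberg bond order in the IAO basis, by charge the IAO charge, at B3LYP-D3(BJ)/def2-SVP. Where on the path do they stand? The transition state is central in both paths. How far has the hydrogen transfer come on each path? At the transition state of path 1, H3-C3 and H3-O7 are about equally far along, and H9-C9 and H9-O7 are about equally far along at the transition state of path 2.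

What charge does the moving hydrogen carry, and what charge does the carbon that gives it up carry? Path 1 shows a charge of 0.23 e on H3 at the transition state of path 1 and a charge of -0.28 e on C3. Path 2 shows a charge of 0.23 e on H9 at the transition state of path 2 and a charge of -0.29 e on C9.

And the remaining atoms, with the overall progress of the bonds? The two paths are about the same in the mean share of their change in bond order that the three forming and breaking bonds have made, the charge on C2, the charge on S4, the charge on O7 and the synchronicity, all at the transition state.

One check is left: how do the barriers look at the level used for the geometries? The barrier in electronic energy above the reactant at its lowest located minimum at B3LYP-D3(BJ)/def2-SVP in the gas phase on path 2, 26.8 kcal/mol, and that on path 1, 26.2 kcal/mol, are about the same.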